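What do people mean by "the barrier" of a step, when one saddle point can be quoted as several numbers?

Start with the bonds in `N#CC[C:3]#[N+:7][S-:5].FC(F)(F)[N:8]=[CH2:9]>>N#CC[C:3]1=[N:7][S:5][N:8](C(F)(F)F)[CH2:9]1`: C3-C9 forms and S5-N8 forms. No bond is drawn as breaking outright. C3-N7 is drawn triple on the left and double on the right, and C9-N8 drops to a single bond. The three-atom chain C3, N7, S5 carries a formal plus charge on N7 and a formal minus charge on S5, and its two ends take up C9 and N8 of the other partner, where the trifluoromethyl group stands on N8. The product has a five-membered ring. As drawn, from left to right, this step is a 1,3-dipolar cycloaddition of a nitrile sulfide to an imine. This way round is one of two ways in which these two partners could add; calculation alone does not settle which way such partners take in an experiment.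

So there is one structure at the top of the path and several ways to state its height. How high does it stand over the two separated partners, and what becomes of that height each time the kind of energy is changed? Carry those two questions along with you.

For a start, unless something else is named, an energy here is an electronic energy at ωB97M-V/def2-TZVP on geometries from B3LYP-D3(BJ)/def2-SVP in the gas phase and a barrier is counted from the separated molecules. Taken that way, the calculation finds a barrier that comes to 9.7 kcal/mol in electronic energy above the separated molecules at ωB97M-V/def2-TZVP//B3LYP-D3(BJ)/def2-SVP in the gas phase. This bare electronic value is where our walk through the kinds of energy begins.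

Zero-point energy comes next, and the saddle point then stands at a barrier that comes to 10.5 kcal/mol in electronic energy with zero-point energy above the separated molecules at ωB97M-V/def2-TZVP//B3LYP-D3(BJ)/def2-SVP in the gas phase. As a shift, the barrier, counted from the separated molecules, moves by 0.8 kcal/mol when electronic energy with zero-point energy takes the place of electronic energy at B3LYP-D3(BJ)/def2-SVP in the gas phase: the two values count as about the same. Enthalpy is the next kind on the way, and for it the computed value is a barrier that comes to 10.0 kcal/mol in enthalpy above the separated molecules at ωB97M-V/def2-TZVP//B3LYP-D3(BJ)/def2-SVP in the gas phase. In shift form, the barrier, counted from the separated molecules, moves by 0.3 kcal/mol when enthalpy takes the place of electronic energy at B3LYP-D3(BJ)/def2-SVP in the gas phase: the two values count as about the same.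

Free energy is the next stop, where we meet a barrier that comes to 23.0 kcal/mol in free energy (harmonic, 1 atm) above the separated molecules at ωB97M-V/def2-TZVP//B3LYP-D3(BJ)/def2-SVP in the gas phase. The barrier, counted from the separated molecules, rises by 13.3 kcal/mol when free energy (harmonic, 1 atm) takes the place of electronic energy at B3LYP-D3(BJ)/def2-SVP in the gas phase. Notice that the saddle point itself has stayed where it was all along; only what we count at it is different.

The treatment of low modes after Grimme gives each vibration an entropy between that of a harmonic oscillator and that of a free rotor, closer to the rotor the softer the vibration, while zero-point energy and enthalpy stay harmonic. With that treatment in place, the calculation arrives at a barrier that comes to 24.0 kcal/mol in free energy (low modes after Grimme, 1 atm) above the separated molecules at ωB97M-V/def2-TZVP//B3LYP-D3(BJ)/def2-SVP in the gas phase. The barrier, counted from the separated molecules, rises by 14.3 kcal/mol when free energy (low modes after Grimme, 1 atm) takes the place of electronic energy at B3LYP-D3(BJ)/def2-SVP in the gas phase.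

One choice is left, the standard state. Changing it leaves the harmonic treatment with a barrier that comes to 21.1 kcal/mol in free energy (harmonic, 1 M) above the separated molecules at ωB97M-V/def2-TZVP//B3LYP-D3(BJ)/def2-SVP in the gas phase. The treatment after Grimme has a barrier that comes to 22.1 kcal/mol in free energy (low modes after Grimme, 1 M) above the separated molecules at ωB97M-V/def2-TZVP//B3LYP-D3(BJ)/def2-SVP in the gas phase.

Where does the step lead once past the saddle point? The step shows a reaction energy that comes to -37.5 kcal/mol in electronic energy between the minima at the two ends of the path at ωB97M-V/def2-TZVP//B3LYP-D3(BJ)/def2-SVP in the gas phase. It also shows a reaction energy that comes to -26.5 kcal/mol in electronic energy between the minima at the two ends of the path at B3LYP-D3(BJ)/def2-SVP in the gas phase.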